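We put the step on the board: `C[C:3]1(C)[CH2:5][CH:8]=[N:1]1>>C[C:3](C)=[N:1][CH:8]=[CH2:5]`. The reactant is a four-membered ring. Two methyl groups sit on C3, and C3 is bonded to N1 on one side and to the methylene carbon C5 on the other. C5 in turn is bonded to C8, which carries one hydrogen and is double-bonded to N1. So the ring holds one carbon with two methyl groups, one methylene, and one carbon-nitrogen double bond.

As drawn, from left to right, this step is a four-electron ring opening of a 1-azetine.

We read across the arrow, one bond at a time. C5-C3 breaks, and the ring is gone. C5-C8 rises to a double bond. N1-C3 rises to a double bond. C8-N1 drops to a single bond. On the right we now have an open chain: C3, still with its two methyl groups, is double-bonded to N1, N1 is bonded to C8, and C8 is double-bonded to the terminal methylene C5. No atom is gained or lost across the arrow.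

What does it cost to pass from the ring to the chain? And when we say "the barrier", which number do we mean? One saddle point can be quoted with several numbers, all of them correct, so we need to agree on our terms. Our convention is this: barriers are counted from the reactant at its lowest located minimum; unless something else is named they are given in electronic energy, in the gas phase, at ωB97M-V/def2-TZVP//B3LYP-D3(BJ)/def2-SVP. For this step the calculation arrives at a barrier of 38.3 kcal/mol in electronic energy above the reactant at its lowest located minimum at ωB97M-V/def2-TZVP//B3LYP-D3(BJ)/def2-SVP in the gas phase.

Now we keep the geometries as they are and come back to the same saddle point. Side by side, the barrier in electronic energy above the reactant at its lowest located minimum in the gas phase, always with the saddle point and the minima on both sides as optimised at B3LYP-D3(BJ)/def2-SVP, comes to 34.7 kcal/mol at B3LYP-D3(BJ)/def2-SVP, 33.1 kcal/mol at B3LYP-D3(BJ)/def2-TZVP, 36.6 kcal/mol at PBE0-D3(BJ)/def2-TZVP, 40.3 kcal/mol at ωB97X-D/def2-SVP and 38.3 kcal/mol at ωB97M-V/def2-TZVP.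

How does each shift look from the level that supplied the geometries? We take them one at a time. Staying with the same functional, set against B3LYP-D3(BJ)/def2-SVP, B3LYP-D3(BJ)/def2-TZVP//B3LYP-D3(BJ)/def2-SVP lowers the barrier, counted from the reactant at its lowest located minimum, by 1.6 kcal/mol, both in electronic energy in the gas phase. Next on the board, set against B3LYP-D3(BJ)/def2-SVP, PBE0-D3(BJ)/def2-TZVP//B3LYP-D3(BJ)/def2-SVP raises the barrier, counted from the reactant at its lowest located minimum, by 1.9 kcal/mol, both in electronic energy in the gas phase. And then, set against B3LYP-D3(BJ)/def2-SVP, ωB97X-D/def2-SVP//B3LYP-D3(BJ)/def2-SVP raises the barrier, counted from the reactant at its lowest located minimum, by 5.6 kcal/mol, both in electronic energy in the gas phase.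

Where does the step lead? The step has a reaction energy of -4.3 kcal/mol in electronic energy between the minima at the two ends of the path at ωB97M-V/def2-TZVP//B3LYP-D3(BJ)/def2-SVP in the gas phase. The calculation also gives a reaction energy of -8.9 kcal/mol in electronic energy between the minima at the two ends of the path at B3LYP-D3(BJ)/def2-SVP in the gas phase.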